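`CO[C:2]1=[CH:6][CH:3]=[CH:4][C@@H:7]1[SiH3:8]>>CO[C:2]1([SiH3:8])[CH:6]=[CH:3][CH:4]=[CH:7]1`

`C[Si](C)(C)[C:2]1=[CH:6][CH:3]=[CH:4][C@@H:7]1[SiH3:8]>>C[Si](C)(C)[C:2]1([SiH3:8])[CH:6]=[CH:3][CH:4]=[CH:7]1`

Taken from left to right as drawn, the one reaction is a [1,5]-sigmatropic shift of a silyl group around a cyclopentadiene ring and so is the other.

The methoxy member and the trimethylsilyl member share one five-membered carbon ring and one silyl group on that ring. On the left-hand side of each reaction, the silicon atom Si8 of the silyl group is bonded to C7, the saturated ring carbon, which also bears a hydrogen. On the right-hand side, C2 is the saturated ring carbon, and C7 keeps its hydrogen as a member of a double bond. The right-hand side thus has the Si8-C2 bond, which the left-hand side lacks, and the Si8-C7 bond is gone. In the ring, C2-C6 and C3-C4 are drawn double on the left-hand side and single on the right-hand side, whereas C6-C3 and C7-C4 are drawn single on the left-hand side and double on the right-hand side. The one changed group stands on C2: a methoxy group, bonded through oxygen, in the methoxy member, and a trimethylsilyl group, bonded through silicon, in the trimethylsilyl member. On both sides this group sits on an atom whose bonds change. On the left-hand side, that atom is next to C7, which holds Si8; on the right-hand side, the group shares C2 with Si8.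

Either member's reaction energy is a difference between the reactant and the product, each at its lowest located minimum: right-hand side less left-hand side; lower means more negative or less positive, and a lower member is named only where the two differ by more than 1.0 kcal/mol; the four numbers rest on the structures optimised in the gas phase; neither the kind of energy nor the level changes: each number is an electronic reaction energy at B3LYP-D3(BJ)/def2-SVP.

In the gas phase the methoxy member shows a reaction energy of 14.8 kcal/mol, the trimethylsilyl member one of -3.8 kcal/mol; the trimethylsilyl member's reaction energy is the lower of the two, by 18.6 kcal/mol.

The methoxy member has a reaction energy of 14.8 kcal/mol in a conductor-like polarizable continuum model of acetonitrile, the trimethylsilyl member one of -3.8 kcal/mol: the trimethylsilyl member is lower in reaction energy by 18.6 kcal/mol.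

On paper, the trimethylsilyl member's reaction forwards and the methoxy member's backwards add up to an exchange, whose energy is the trimethylsilyl member's reaction energy less the methoxy member's.

The step from the gas phase to the conductor-like model of acetonitrile changes the reaction energy of the methoxy member by 0.0 kcal/mol and that of the trimethylsilyl member by 0.0 kcal/mol; the difference is -18.6 kcal/mol both times: unchanged to the tenth.

The count for this class covers 127 pairs built from 106 reactions: a reaction energy shifts by 0.2 kcal/mol in the median, a difference by 0.4 kcal/mol (sizes only); eight in ten differences change by 0.6 kcal/mol at most; 108 pairs can be ranked in the gas phase, and in the conductor-like model of acetonitrile the ranking is unchanged in 104, reversed in none and lost, as too close, in 4; that count includes this pair.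

On a further pair from this class, no correction is applied: the difference in the gas phase is taken over in the conductor-like model of acetonitrile, and eight times out of ten that misses by 0.6 kcal/mol or less; the ranking is kept in 104 of 108 ranked pairs; here the difference is no steadier than a single reaction energy, whose median shift is 0.2 kcal/mol against 0.4 kcal/mol; the counts compare one setting with the other and give no verdict on the continuum model.

The rule holds exactly here: the difference is the same to the tenth at both settings; the ranking is the same both times: the trimethylsilyl member lies lower in the gas phase and in the conductor-like model of acetonitrile.

How often such an estimate holds was counted on some computed cases of the class; for further cases it may hold less often.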